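Which groups sit on the reacting atoms? In the alcohol `[CH3:4][OH:9]`, C4 bears three hydrogens, H4 among them, and a single bond to O9, and O9 bears H9. There is nothing else on either atom. In the imine `C/[N:6]=[CH:1]/c1ccccc1Cl`, N6 bears a methyl group and a double bond to C1. C1 bears one hydrogen and a benzene ring, and the ring carbon next to that attachment bears a chlorine. Neither molecule is drawn with a formal charge.

What does the whole change look like as drawn? `[CH3:4][OH:9].C/[N:6]=[CH:1]/c1ccccc1Cl>>[CH2:4]=[O:9].C[NH:6][CH2:1]c1ccccc1Cl`

As drawn, from left to right, this step is an uncatalysed transfer of two hydrogens from an alcohol to an imine.

Which bonds are lost? Two bonds of the alcohol break: H4-C4 breaks at the carbon, and O9-H9 breaks at the oxygen. The imine gives up no atom at all.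

Which bonds are new? Two bonds form, and both end on the imine. H4-C1 forms at its carbon, and H9-N6 forms at its nitrogen. The hydrogen taken from carbon therefore lands on carbon, and the hydrogen taken from oxygen lands on nitrogen.

What of the bonds between the heavy atoms? C4-O9 rises to a double bond, and C1-N6 drops to a single bond. Neither side of the equation shows a bond between a heavy atom of the alcohol and a heavy atom of the imine. The methyl group on N6 and the chlorinated ring on C1 keep every bond they have.

What is new in the products? One is formaldehyde, `[CH2:4]=[O:9]`, where C4 now bears two hydrogens and O9 bears none. The other is a secondary amine, `C[NH:6][CH2:1]c1ccccc1Cl`, where C1 now bears two hydrogens beside the ring and N6 now bears one hydrogen beside its methyl group.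

Both barriers count from the separated molecules, at B3LYP-D3(BJ)/def2-SVP, with geometries and harmonic frequencies of that level, as ideal gases at 298.15 K and 1 atm each; in this class two molecules meet at the saddle point. A Gibbs free energy of activation adds to the electronic barrier the changes in zero-point energy, thermal enthalpy and, times minus the temperature, entropy. In electronic energy 19.7 kcal/mol, in free energy 30.0 kcal/mol: this reaction's correction comes to +10.3 kcal/mol. Two molecules become one unit at the saddle point, so free motion turns into vibration: the entropy term alone comes to +12.7 kcal/mol. 76 reactions counted for the class: a median correction of +10.6 kcal/mol, four in five between +10.0 kcal/mol and +12.3 kcal/mol; here it lies inside that range. Among these reactions a correction of +10.6 kcal/mol brought the electronic barrier to the one in free energy, within a margin of 1.7 kcal/mol, in at least four cases in five. 19.7 kcal/mol plus 10.6 kcal/mol makes 30.3 kcal/mol; computed: 30.0 kcal/mol; the gap, 0.3 kcal/mol, lies inside the margin. On the same geometries the more reliable ωB97M-V/def2-TZVP gives this step an electronic barrier of 29.9 kcal/mol.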